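`C/[CH:6]=[CH:9]/[CH:2]=[CH:4]/C=O.FC(F)(F)[CH:5]=[O:8]`

Let us draw the ring of six reacting atoms on the board: C6, C9, C2, C4, O8, C5. Four of them come from the dienal `C/[CH:6]=[CH:9]/[CH:2]=[CH:4]/C=O`, which carries a methyl group on C6 and a formyl group on C4. The other two are the carbonyl carbon and oxygen of `FC(F)(F)[CH:5]=[O:8]`, with the trifluoromethyl group on C5. To reach `C[C@@H:6]1[CH:9]=[CH:2][C@H:4](C=O)[O:8][C@H:5]1C(F)(F)F`, two bonds form: C6-C5 is a new bond, and C4-O8 is a new bond. Inside the ring, C9-C2 rises to a double bond. C6-C9 drops to a single bond, C2-C4 drops to a single bond, and C5-O8 drops to a single bond. The located saddle point is the exo one, with the four-carbon unit s-cis.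

How high is the climb to that saddle point? And from where do we count it, and with which method? We need a convention before we write anything down: energies are given in electronic energy at ωB97M-V/def2-TZVP//B3LYP-D3(BJ)/def2-SVP in the gas phase, unless something else is named, and a barrier is counted from the separated molecules.

With that settled, the calculation finds a barrier of 24.6 kcal/mol in electronic energy above the separated molecules at ωB97M-V/def2-TZVP//B3LYP-D3(BJ)/def2-SVP in the gas phase.

Now the starting point of the count. The two partners can meet in a complex ahead of the saddle point, and that complex is a zero of its own. Counting from it, we get a barrier of 23.3 kcal/mol in electronic energy above the complex of the two partners at ωB97M-V/def2-TZVP//B3LYP-D3(BJ)/def2-SVP in the gas phase.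

How far apart do the two zeros lie at the level that produced the geometries? There, counted from the complex of the two partners the barrier in electronic energy at B3LYP-D3(BJ)/def2-SVP in the gas phase is 2.0 kcal/mol higher than counted from the separated molecules. One caution: in a basis of this size each partner borrows the other's basis functions once the two are close, which lowers the complex and the transition state by a few kcal/mol against the separated molecules (basis-set superposition).

Next we keep every geometry frozen and change only the method. What does each one return for the same saddle point? Side by side, keeping the structures of the saddle point and of the minima on both sides as B3LYP-D3(BJ)/def2-SVP gave them, the barrier in electronic energy above the separated molecules in the gas phase is 17.8 kcal/mol at B3LYP-D3(BJ)/def2-SVP, 21.6 kcal/mol at PBE0-D3(BJ)/def2-TZVP, 24.9 kcal/mol at ωB97X-D/6-311+G(d,p), 21.1 kcal/mol at ωB97X-D/def2-SVP and 24.6 kcal/mol at ωB97M-V/def2-TZVP.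

We can also write each as a shift against the geometry's own level. To begin, set against B3LYP-D3(BJ)/def2-SVP, ωB97X-D/def2-SVP//B3LYP-D3(BJ)/def2-SVP raises the barrier, counted from the separated molecules, by 3.4 kcal/mol, both in electronic energy in the gas phase. Next on the board, set against B3LYP-D3(BJ)/def2-SVP, PBE0-D3(BJ)/def2-TZVP//B3LYP-D3(BJ)/def2-SVP raises the barrier, counted from the separated molecules, by 3.9 kcal/mol, both in electronic energy in the gas phase. And finally, set against B3LYP-D3(BJ)/def2-SVP, ωB97X-D/6-311+G(d,p)//B3LYP-D3(BJ)/def2-SVP raises the barrier, counted from the separated molecules, by 7.1 kcal/mol, both in electronic energy in the gas phase.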